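How high is the barrier for this ring closure at gold? We turn to the drawing.

`[Au+:3]<-1(<-[C:5]2N(c3c(C)cc(C)cc3C)CCN2c2c(cc(C)cc2C)C)<-[C:4](#[C:6]1C)c1c(c(cc(OC)c1)C(C1=NN([C@@H](C(=O)OCC)C1)C)=[O:1])[NH2:7]>>[Au:3](<-[C:5]1N(c2c(cc(cc2C)C)C)CCN1c1c(C)cc(C)cc1C)[C:4]1c2c(c(C(=[O:1])C3=NN([C@H](C3)C(=O)OCC)C)cc(c2)OC)[NH2+:7][C:6]=1C`

Arrows in the drawing mark atoms through which ligands lend electrons to the metal, and arrows from neighbouring carbons stand for one side-on hold. What happens here is the attack of an ortho heteroatom on an aryl alkyne bound to gold. At the start Au3 bears a dimesityl imidazolidinylidene carbene. Au3 also holds C4 and C6 of the alkyne; C4 carries the aryl ring and C6 carries a methyl group. The aryl ring bears N7 on the carbon next to C4, and the ketone with O1 sits on the following ring carbon, while H7 is one of the hydrogens on N7. In the drawing C6-N7 forms while Au3-C6 breaks, and we see a five-membered ring close through N7, C6, C4 and two aryl carbons. The complex carries one positive charge overall, and no counterion was included. The origin of energies and geometries is a neural network potential, OrbMol v2. We keep the ketone and its hydrogen contact in view.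

The forecaster was given the drawing, the kind of step, the method and a note on the starting form, but no number. The forecaster reasoned that the gold cation, held by a strongly donating carbene, would slip toward C4 and leave C6 the more electrophilic carbon, with its methyl group helping to carry positive charge. It took the mesityl wings to shield the metal and to do little to the ring closure. It judged N7 a poor nucleophile, its electrons shared with the ring and drawn down further by the ketone, and with an awkward approach to the alkyne on top it looked for a moderate barrier. It weighed the lost aniline conjugation and the ammonium-like nitrogen against a new sigma bond, a strong gold-vinyl bond at C4 and a tighter hold of H7 on O1, and it settled on a step a little downhill. It placed the saddle somewhat late, given the poor nitrogen and the limited driving force, with Au3-C6 stretching as gold swung into the plane at C4.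

OrbMol v2 was fitted to ωB97M-V/def2-TZVPD; a small network trained at this level on like steps corrected the electronic energies. The electronic energies hold no zero-point energy. The scale is gas-phase electronic energy, from the starting form. Our answer is a 9.0 kcal/mol barrier. The barrier rests on one initial conformer. For the barrier the forecast came to 14.0 kcal/mol, 5.0 kcal/mol too high. The end lies 18.6 kcal/mol below the start, which leaves 27.6 kcal/mol for the reverse step. The guess of -3.0 kcal/mol for the end minus the start ended up 15.6 kcal/mol too high.

We track the metal and the alkyne first. At the transition state Au3-C4 stands at 2.08 Å; it is 2.24 Å before the step and 2.04 Å after the step. C4-C6 is 1.23 Å before the step, 1.26 Å in the transition state and 1.34 Å after the step. At the saddle point the angle Au3-C4-C6 comes to 101°; it is 74° before the step and 127° after the step. The angle C5-Au3-C4 is 179° both at the saddle point and after the step. The contact H7···O1 passes from 1.9 Å through 2.0 Å in the transition state to 2.4 Å. The forecaster's guess of a tighter hold of H7 on O1 was not borne out, as the contact lengthens. Then we turn to the ring closure itself. At the transition state C6-N7 is 2.32 Å, after the step 1.50 Å. On C6-N7 in the transition state the forecaster said 1.98 Å, which is 0.34 Å too short. Au3-C6 is 2.23 Å before the step, 2.62 Å at the transition state and 3.04 Å after the step. For Au3-C6 in the transition state the forecast was 2.70 Å, 0.08 Å too long.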